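`CC[N:8]=[N+:2]=[N-:6].CCO[C:3](C)=[CH2:4]`

Two bonds have to be made, N8-C4 and N6-C3, and the place to start is the reaction as drawn: `CC[N:8]=[N+:2]=[N-:6].CCO[C:3](C)=[CH2:4]>>CCO[C@@:3]1(C)[N:6]=[N:2][N:8](CC)[CH2:4]1`. Take nothing on trust and read the atoms one at a time. In the azide `CC[N:8]=[N+:2]=[N-:6]`, N8 carries the ethyl group, N2 stands in the middle with a formal positive charge, and N6 is the terminal nitrogen with a formal negative charge. In the other partner, `[CH2:4]=[C:3](C)OCC`, C3 carries the ethoxy group and a methyl group, and C4 is the methylene end. The new bond N8-C4 joins the ethyl-bearing nitrogen to the methylene end, and the new bond N6-C3 joins the terminal nitrogen to the carbon with the ethoxy group. N8-N2 drops to a single bond, C4-C3 drops to a single bond, and no bond is drawn as broken. In the product `CCO[C@:3]1(C)[CH2:4][N:8](CC)[N:2]=[N:6]1`, N2 and N6 are drawn with a double bond between them, N8 keeps its ethyl group, and C3 keeps both its ethoxy and its methyl group. The ring as drawn has five members: C3, N6, N2, N8 and C4.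

As drawn, from left to right, this step is a 1,3-dipolar cycloaddition of an azide to an alkene. A name is no evidence; the atoms have to be questioned directly. The path runs in one stage. Two conventions come next, and both need stating. Unless the sentence names something else, read every energy as electronic energy at B3LYP-D3(BJ)/def2-SVP in the gas phase and every barrier as measured from the complex of the two partners. The bond orders are of Wiberg's kind, in the IAO basis and the charges are IAO charges.

Where does the transition state lie? 39% of the stretch of the path in which the bonds change lies before the transition state. How high does it stand? The calculation gives a 24.1 kcal/mol barrier at B3LYP-D3(BJ)/def2-SVP in the gas phase, in electronic energy, above the complex of the two partners. Beside that figure stands a 27.4 kcal/mol barrier at ωB97M-V/def2-TZVP//B3LYP-D3(BJ)/def2-SVP in the gas phase, in electronic energy, above the complex of the two partners. At that spot, what separates N8 from C4, and N6 from C3? 39% into the stretch of the path in which the bonds change, the electronic energy at B3LYP-D3(BJ)/def2-SVP in the gas phase stands at 24.1 kcal/mol above the complex of the two partners; N8-C4 is 2.12 Å long (bond order 0.35), N6-C3 is 2.23 Å long (0.30). How far have the bond changes come at the transition state? Judged by how far the bond changes have come at the transition state, 34% on average (under 40% early, over 60% late), the transition state is early; the per cent of the stretch says where it lies on the way, which is another measure.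

One point on a path is thin evidence, and a sceptic wants a second. What do N8-C4 and N6-C3 measure further along? 74% into the stretch of the path in which the bonds change, the electronic energy at B3LYP-D3(BJ)/def2-SVP in the gas phase stands at 6.8 kcal/mol above the complex of the two partners; N8-C4 is 1.72 Å long (bond order 0.81), N6-C3 is 1.89 Å long (0.69). From the point at 74% of that stretch the energy has 27.5 kcal/mol yet to fall to the minimum at the product end of the path. The step comes out with a reaction energy of -20.7 kcal/mol at B3LYP-D3(BJ)/def2-SVP in the gas phase, in electronic energy, between the minima at the two ends of the path.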